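The forecaster in this case had the drawn structures, the bonds that change, the level and the medium in front of it, and it had no number from the calculation. The reaction as drawn is `N#CC[N:3]=[N+:6]=[N-:7].CCC[C:2]#[C:8]C>>CCC[c:2]1[n:3](CC#N)[n:6][n:7][c:8]1C`. The step drawn here, read from left to right, is a 1,3-dipolar cycloaddition of an azide to an alkyne. Partner A is `N#CC[N:3]=[N+:6]=[N-:7]`, which bears N3, N6 and N7, and partner B is `C[C:8]#[C:2]CCC`, which bears C2 and C8.

In the drawing, N3 carries the cyanomethyl group, while N7 is the terminal nitrogen of the three-nitrogen chain. On the other side, C2 bears a propyl group and C8 a methyl group. Two new bonds form, N3-C2 and N7-C8. The product contains a five-membered ring.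

The forecaster reasoned that an alkyne carrying only alkyl groups would be a sluggish partner. It thought the cyano group on partner A would help the interaction with the alkyne slightly. It reasoned that the intervening methylene would weaken that effect. It expected the propyl end beside the substituted N3 to add a small cost. The forecaster inferred a barrier from these three considerations.

For the geometry, N7 was thought to be the most exposed end of the dipole and the end most willing to bond. N3 should be less available, since it carries the cyanomethyl group. It expected both bonds to form in the same transition state, with N7-C8 the shorter of the two. The forecaster pictured both distances as still long at that point. It reasoned that the dipole would be bent only partway toward its final geometry. The transition state should then be central.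

The calculation can now be taken in the same order, beginning with the energy. What follows is electronic energy at M06-2X/def2-TZVP on geometries from B3LYP-D3(BJ)/def2-SVP in the gas phase, with each barrier counted from the separated molecules, wherever nothing else is named. Of the route itself, the path runs in one stage, and its saddle point has a single imaginary frequency of 379i cm-1. The height of that saddle point comes out as a barrier of 22.8 kcal/mol in electronic energy above the separated molecules at M06-2X/def2-TZVP//B3LYP-D3(BJ)/def2-SVP in the gas phase. The blind forecast of 26.0 kcal/mol for the barrier in electronic energy above the separated molecules at M06-2X/def2-TZVP//B3LYP-D3(BJ)/def2-SVP in the gas phase turned out 3.2 kcal/mol too high. For the full step the calculation finds a reaction energy of -69.4 kcal/mol in electronic energy between the separate, relaxed molecules of the two sides at M06-2X/def2-TZVP//B3LYP-D3(BJ)/def2-SVP in the gas phase.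

Turning to the geometry, the optimised structure has N3-C2 measuring 2.26 Å at the transition state. The forecast of 2.30 Å for N3-C2 turned out 0.04 Å too long, which counts as a hit. The other forming bond appears as N7-C8 measuring 2.16 Å. The forecast of 2.15 Å for N7-C8 turned out 0.01 Å too short, which counts as a hit. The product structure has N3-C2 measuring 1.37 Å at the product end of the path and N7-C8 measuring 1.37 Å.

Electronic structure comes next. By bond order is meant the Wiberg bond order in the IAO basis, by charge the IAO charge, at B3LYP-D3(BJ)/def2-SVP. The frontier orbitals of the two partners enter with the HOMO of partner B at -6.7 eV at B3LYP-D3(BJ)/def2-SVP and the LUMO of partner A at -1.6 eV at B3LYP-D3(BJ)/def2-SVP. The gap from the HOMO of partner A to the LUMO of partner B at B3LYP-D3(BJ)/def2-SVP, 9.2 eV, is larger than the gap from the HOMO of partner B to the LUMO of partner A at B3LYP-D3(BJ)/def2-SVP, 5.2 eV. Between the partners, partner B has given up 0.08 e of charge at the transition state, and partner A has taken up 0.08 e of charge at the transition state.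

The bond orders complete the account of the saddle point. The forming bonds appear there as N3-C2 with a bond order of 0.24 at the transition state and N7-C8 with a bond order of 0.30. Within the azide chain and the alkyne unit, the calculation has N6-N7 with a bond order of 2.13 and C2-C8 with a bond order of 2.47. Measured along the whole path, N3-C2 has made 19% of its change in bond order, and N7-C8 has made 23% of its change in bond order. On average the two forming bonds stand at 21% of their change in bond order. Comparing the two forming bonds, at the transition state, N7-C8 and N3-C2 are about equally far along. On the position of the transition state along the path, the blind forecast that the transition state would be central does not hold: the saddle point is early.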